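`CC(=O)[N-:8]/[N+:2](C)=[N:1]/C.Br[C:9]#[CH:7]`

N1-C7 and N8-C9: keep those two labels in view as you read the reaction, `CC(=O)[N-:8]/[N+:2](C)=[N:1]/C.Br[C:9]#[CH:7]>>CC(=O)[N:8]1[N:2](C)[N:1](C)[CH:7]=[C:9]1Br`. As drawn, from left to right, this step is a 1,3-dipolar cycloaddition of an azimine to an alkyne.

What are you looking at on the left? One molecule is an open chain of three nitrogens, N1, N2 and N8, with a formal positive charge on N2 and a formal negative charge on N8. N1 is double-bonded to N2 and carries a methyl group, N2 carries a methyl group of its own, and N8 carries an acetyl group. Its partner is bromoethyne, in which a triple bond joins C9, holding the bromine, to C7, holding the hydrogen. And on the right? You have one neutral molecule, a five-membered ring of N8, N2, N1, C7 and C9. Which bonds are new? N1-C7 closes one side of that ring, and N8-C9 closes the other. Which bonds are gone? No pair of bonded atoms comes apart here. N1-N2 drops to a single bond, C7-C9 drops to a double bond, and the two formal charges are gone.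

Only the level of the energy changes: the geometries are those of B3LYP-D3(BJ)/def2-SVP; the energies are electronic, in the gas phase; reaction energies are differences between the separate, relaxed molecules of the two sides. This step's reaction energy reads -62.8 kcal/mol at M06-2X/def2-TZVP and -66.1 kcal/mol at ωB97M-V/def2-TZVP, a shift of -3.3 kcal/mol. In this class, with 413 steps counted, the median shift is -2.8 kcal/mol, with eight of ten between -3.7 kcal/mol and -1.8 kcal/mol; this step, one of those counted, lies inside that span. Given a further step of the class, the class's rule gives its reaction energy at ωB97M-V/def2-TZVP as the one at M06-2X/def2-TZVP less 2.8 kcal/mol, allowing 1.0 kcal/mol, that span's farthest reach from its median; it is the shift's spread that the margin measures: how near either level comes to the true value is another matter. Worked on this step, -62.8 kcal/mol less 2.8 kcal/mol makes -65.6 kcal/mol; the value computed at ωB97M-V/def2-TZVP is -66.1 kcal/mol, 0.5 kcal/mol away, inside the margin.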